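`C[C@@:8]1(C2OCCO2)[CH2:3][O:5][C:6]1=O`

Of the bonds C8-C6, C3-O5, C8-C3 and O5-C6, which break and which become double bonds in `C[C@@:8]1(C2OCCO2)[CH2:3][O:5][C:6]1=O>>C[C:8](C1OCCO1)=[CH2:3].O=[C:6]=[O:5]`, and what barrier does this step have?

As drawn, from left to right, this step is a loss of carbon dioxide from a beta-lactone ([2+2] cycloreversion to an alkene).

The reactant `C[C@@:8]1(C2OCCO2)[CH2:3][O:5][C:6]1=O` is built on a four-membered ring of C8, C3, O5 and C6. C6 is a carbonyl carbon: it carries a double bond to an oxygen outside the ring and single bonds to O5 and C8, and the ring is therefore a cyclic ester. C3 is a methylene carbon between C8 and the ring oxygen O5. C8 is a quaternary carbon and a stereocentre with four different neighbours: C3, C6, a methyl group, and a five-membered ring with two oxygens, attached through the carbon that stands between those two oxygens. The methyl group and the five-membered ring take part in none of the bond changes.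

Two bonds break: C8-C6, which joins the quaternary carbon to the carbonyl carbon, and C3-O5, which joins the methylene carbon to the ring oxygen. These two bonds share no atom. The other two bonds of the four-membered ring, C8-C3 and O5-C6, stay in place, and each rises to a double bond. One molecule goes in, two come out, and the four-membered ring is gone.

New in `[CH2:3]=[C:8](C)C1OCCO1` is the double bond C8-C3: C8 now bears the methyl group and the intact five-membered ring and is a stereocentre no longer, and C3 is a methylene end. In `O=[C:6]=[O:5]`, C6 bears two double bonds to oxygen, one of them to O5.

Both barriers count from the reactant at its lowest located minimum, at B3LYP-D3(BJ)/def2-SVP, with geometries and harmonic frequencies of that level, as an ideal gas at 298.15 K and 1 atm; in this class one molecule passes through the saddle point. A Gibbs free energy of activation adds to the electronic barrier the changes in zero-point energy, thermal enthalpy and, times minus the temperature, entropy. This reaction's barrier: 41.8 kcal/mol in electronic energy, 37.6 kcal/mol in free energy; the correction is -4.2 kcal/mol. One molecule keeps its translation and nearly all its rotation: the entropy term alone comes to -1.6 kcal/mol. 170 reactions of the class are counted: their median correction is -2.9 kcal/mol, and four of five run from -3.4 kcal/mol to -2.3 kcal/mol; here it lies under that range. For a further reaction of the class: its electronic barrier less 2.9 kcal/mol, margin 0.6 kcal/mol: enough in at least four of five counted reactions. 41.8 kcal/mol less 2.9 kcal/mol leaves 38.9 kcal/mol; computed: 37.6 kcal/mol; the gap, 1.3 kcal/mol, lies outside the margin.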